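Which carbon of a terminal alkyne ends up on oxygen when this nitrone adds to it?

Let us begin with the drawings, because they already frame the question. The nitrone is `C=C/[CH:8]=[N+:9](/C)[O-:5]`. Its carbon C8 carries a vinyl group and one hydrogen and is double-bonded to N9. N9 carries a methyl group and O5, with a positive formal charge on N9 and a negative one on O5. The alkyne is `CCCC[C:4]#[CH:3]`. Its terminal carbon C3 carries a hydrogen, while C4 carries the butyl group.

C8 and O5 are the two ends of the nitrone that bond to the alkyne, and a five-membered ring closes. That can happen in two ways, and each path is named for where the butyl-bearing carbon lands. On the substituted carbon at oxygen path, C8-C3 and O5-C4 form: `C=C/[CH:8]=[N+:9](/C)[O-:5].CCCC[C:4]#[CH:3]>>C=C[C@@H:8]1[N:9](C)[O:5][C:4](CCCC)=[CH:3]1`. On the substituted carbon at carbon path, C8-C4 and O5-C3 form: `C=C/[CH:8]=[N+:9](/C)[O-:5].CCCC[C:4]#[CH:3]>>C=C[C@@H:8]1[N:9](C)[O:5][CH:3]=[C:4]1CCCC`. On either path C8-N9 drops to a single bond, and C3-C4 drops from a triple to a double bond.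

What could be said from the structures alone? The forecaster reasoned that the alkyl group would leave the alkyne close to neutral. It reasoned that the filled alkyne orbital would pair with the empty nitrone orbital. That empty orbital should be largest on C8 and the filled one largest on C3, so matching large with large would favour the C8-C3 bond. The forecaster judged that the oxygen end would tolerate the butyl group better, since the vinyl group on C8 would otherwise stand next to it. The forecaster expected that the substituted carbon at oxygen path would have the lower barrier. It also guessed a size for the gap, since the alkyl group should polarize the alkyne weakly.

The setting, unless another is named: electronic energy, ωB97M-V/def2-TZVP//B3LYP-D3(BJ)/def2-SVP, the gas phase, with a barrier measured from the separated molecules. The blind forecast that the substituted carbon at oxygen path would have the lower barrier holds: the barrier in electronic energy above the separated molecules at ωB97M-V/def2-TZVP//B3LYP-D3(BJ)/def2-SVP in the gas phase on the substituted carbon at carbon path, 15.9 kcal/mol, is higher than that on the substituted carbon at oxygen path, 14.5 kcal/mol. On the size of the gap, the blind forecast of 2.0 kcal/mol for the gap by which the substituted carbon at oxygen path would lie below the other, both barriers taken in electronic energy above the separated molecules at ωB97M-V/def2-TZVP//B3LYP-D3(BJ)/def2-SVP in the gas phase, came out 0.6 kcal/mol too large, which counts as a hit.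

Now put the two paths side by side: the barrier in electronic energy above the separated molecules at ωB97M-V/def2-TZVP//B3LYP-D3(BJ)/def2-SVP in the gas phase of the substituted carbon at oxygen path lies 1.4 kcal/mol below that of the substituted carbon at carbon path. The substituted carbon at oxygen path is favoured over the substituted carbon at carbon path, of the paths computed.

What do the two transition states look like? We need one convention to read them. Bond orders are Wiberg bond orders in the IAO basis, at B3LYP-D3(BJ)/def2-SVP. On both paths the reacting atoms form a ring of five atoms at the transition state. The transition state is early in both paths.

Take the forming bonds one path at a time: C8-C3 has covered 35% of the way to its product bond order at the transition state of the substituted carbon at oxygen path, and O5-C4 has covered 31% of the way to its product bond order. Ask the same of the other pair: C8-C4 has covered 32% of the way to its product bond order at the transition state of the substituted carbon at carbon path, and O5-C3 has covered 35% of the way to its product bond order. O5-C3 and C8-C4 are about equally far along at the transition state of the substituted carbon at carbon path. The two paths are about the same in the mean share of their change in bond order that the two forming bonds have made and the synchronicity, all at the transition state.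

Now step on to the products, where the two paths differ in a way you can see at a glance. In `C=C[C@H:8]1[CH:3]=[C:4](CCCC)[O:5][N:9]1C` the butyl group stands on the ring carbon bonded to O5, and in `C=C[C@H:8]1[C:4](CCCC)=[CH:3][O:5][N:9]1C` it stands on the ring carbon bonded to C8. Each ring keeps one carbon-carbon double bond. The reaction energy in electronic energy between the separate, relaxed molecules of the two sides at ωB97M-V/def2-TZVP//B3LYP-D3(BJ)/def2-SVP in the gas phase on the substituted carbon at carbon path, -43.6 kcal/mol, is higher than that on the substituted carbon at oxygen path, -46.5 kcal/mol.

One more comparison goes back to the barriers, now at the level of the geometries. The barrier in electronic energy above the separated molecules at B3LYP-D3(BJ)/def2-SVP in the gas phase on the substituted carbon at carbon path, 11.9 kcal/mol, and that on the substituted carbon at oxygen path, 11.0 kcal/mol, are about the same.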